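Take nothing on trust, and begin with what the drawing itself shows. The reaction as drawn is `C/[CH:11]=[CH:10]/[CH2:9][O:8][c:5]1cc[c:4](-c2ncco2)[cH:3][cH:1]1>>C[C@H:11]([CH:10]=[CH2:9])[C@@H:1]1[C:5](=[O:8])C=C[C:4](c2ncco2)=[CH:3]1`. On the left, O8 links two parts. On one side it sits on C5 of a benzene ring. On the other it carries C9, a methylene group, and C9 is joined to C10, which is double-bonded to C11. C11 carries a methyl group and stands three bonds from O8. In the ring, C1 is a carbon with a hydrogen right next to C5, and C3 is the neighbour of C1. C4, across the ring from C5, bears a five-membered ring holding one nitrogen and one oxygen.

On the right, C1 keeps its hydrogen and has C11 as a new neighbour, and C11 now holds the methyl group and C10. C10 is double-bonded to C9, and O8 is a carbonyl oxygen on C5. Read off the two drawings, one bond forms and one breaks: C1-C11 forms, and O8-C9 breaks. Around them, C5-O8, C9-C10 and C3-C4 each rise to a double bond, while C10-C11, C1-C5 and C1-C3 each drop to a single bond. The step drawn here, read from left to right, is a Claisen-type [3,3]-sigmatropic rearrangement of an allyl vinyl or allyl aryl ether, sulfide or amine.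

Heights and distances have to come from a calculation. Throughout, the level is B3LYP-D3(BJ)/def2-SVP in the gas phase, the energies are given in electronic energy and a barrier is counted from the minimum at the reactant end of the path, unless something else is named. The charges are IAO charges and the bond orders are of Wiberg's kind, in the IAO basis.

Where do C1-C11 and O8-C9 stand at a point on the climb? The point at 26% of the stretch of the path in which the bonds change has an electronic energy at B3LYP-D3(BJ)/def2-SVP in the gas phase of 28.8 kcal/mol above the minimum at the reactant end of the path, with 2.64 Å for C1-C11 (bond order 0.08), 1.92 Å for O8-C9 (0.53).

How high is the pass? The calculation finds a barrier that comes to 35.6 kcal/mol above the minimum at the reactant end of the path, in electronic energy at B3LYP-D3(BJ)/def2-SVP in the gas phase. Beside it stands a barrier that comes to 42.8 kcal/mol above the minimum at the reactant end of the path, in electronic energy at ωB97M-V/def2-TZVP//B3LYP-D3(BJ)/def2-SVP in the gas phase.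

Where on the way does that saddle lie? 59% of the stretch of the path in which the bonds change lies before the transition state. And how far have the two bonds changed there? The two forming and breaking bonds have made 60% of their change in bond order at the transition state, on average: by that measure (under 40% early, over 60% late) it is central; where it lies on the way, in per cent of the stretch, is another measure. In the calculation, six of the labelled atoms form a ring at the transition state, lying roughly as in the boat form of cyclohexane, and a bond that changes lies outside it.

Do C1-C11 and O8-C9 change together, or one after the other? Along the path C1-C11 lags behind O8-C9. Where exactly does O8-C9 reach the midpoint of its change? O8-C9 has made half of its change by 30% of the stretch of the path in which the bonds change. And C1-C11? C1-C11 has made half of its change by 69% of that stretch.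

What remains of O8-C9 beyond the saddle, and how close has C11 come to C1? The point at 96% of the stretch of the path in which the bonds change has an electronic energy at B3LYP-D3(BJ)/def2-SVP in the gas phase of 26.6 kcal/mol above the minimum at the reactant end of the path, with 1.71 Å for C1-C11 (bond order 0.82), 2.68 Å for O8-C9 (0.02). The point at 96% of that stretch is not the path's end: its energy stands 11.3 kcal/mol above the minimum at the product end of the path. Next comes a reaction energy of 15.3 kcal/mol between the minima at the two ends of the path, in electronic energy at B3LYP-D3(BJ)/def2-SVP in the gas phase.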